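Let us take this rearrangement slowly, and begin with what you can read straight off the drawing. The starting molecule is `Clc1cccc([C@H:7]([CH:3]=[CH2:4])[O:8][C:1]#[N:6])c1`. Look at C7. It carries four different things: a hydrogen, the chlorophenyl ring, the vinyl group made of C3 and C4, and the oxygen O8. On O8 hangs the cyanate carbon C1, and C1 is triply bonded to the nitrogen N6. The chlorine sits on the ring at the position meta to C7, away from the reacting atoms.

Now the product, `Clc1cccc(/[CH:7]=[CH:3]/[CH2:4][N:6]=[C:1]=[O:8])c1`. What has moved? The nitrogen is now attached to the methylene carbon C4, and the oxygen has let go of C7. In bond terms, N6-C4 forms and O8-C7 breaks. The rest is a shuffle of multiple bonds. C7-C3 rises to a double bond, and C3-C4 drops to a single bond. In the heteroatom chain, C1-O8 rises to a double bond, and the triple bond N6-C1 becomes a double bond as drawn, so a cyanate turns into an isocyanate. Count the atoms that take part: C7, C3, C4, N6, C1, O8. At the transition state the reacting atoms form a ring of six atoms.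

That leaves you with questions the drawing cannot settle. Do the carbon-oxygen bond and the carbon-nitrogen bond change at once, or one after the other? Where along the way does the transition state lie? And how high is the barrier?

Two conventions are needed for the walk along the path. For the energies, unless something else is named, an energy here is an electronic energy at B3LYP-D3(BJ)/def2-SVP in the gas phase, and a barrier is counted from the minimum at the reactant end of the path. For the bonds, bond orders are Wiberg bond orders in the IAO basis.

Start at the reactant end, and keep your eye on the two ends of the chain: how distant is the nitrogen from C4, and how does the oxygen stand to C7? In the calculation, at 2% of the stretch of the path in which the bonds change the electronic energy at B3LYP-D3(BJ)/def2-SVP in the gas phase is 4.5 kcal/mol above the minimum at the reactant end of the path, with N6-C4 at 3.00 Å (bond order 0.01), O8-C7 at 1.55 Å (0.76).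

Where is the top? The computed path says that the transition state lies at 30% of the stretch of the path in which the bonds change. Look at the same two contacts there: at 30% of the stretch of the path in which the bonds change the electronic energy at B3LYP-D3(BJ)/def2-SVP in the gas phase is 9.7 kcal/mol above the minimum at the reactant end of the path, with N6-C4 at 2.66 Å (bond order 0.11), O8-C7 at 1.99 Å (0.36).

So how high is it? The top of this path corresponds to a barrier of 9.7 kcal/mol in electronic energy above the minimum at the reactant end of the path at B3LYP-D3(BJ)/def2-SVP in the gas phase. A single-point energy on the same geometries yields a barrier of 15.2 kcal/mol in electronic energy above the minimum at the reactant end of the path at ωB97M-V/def2-TZVP//B3LYP-D3(BJ)/def2-SVP in the gas phase.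

Now the question of sequence, which you raised from the drawing. Do the two bonds go as a pair? As the bond orders show, along the path O8-C7 changes before N6-C4.

Finally, go on to the product end of the path and ask the same two things once again, where the nitrogen stands to C4 and where the oxygen stands to C7: at 98% of the stretch of the path in which the bonds change the electronic energy at B3LYP-D3(BJ)/def2-SVP in the gas phase is 19.8 kcal/mol below the minimum at the reactant end of the path, with N6-C4 at 1.53 Å (bond order 0.88), O8-C7 at 2.69 Å (0.01).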